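`Cc1ccc(/[CH:4]=[CH:3]/[CH2:7][Si:9](F)(F)F)cc1`

What does swapping one group on C4 do to a silicon migration along a three-carbon chain? I draw it out. The 4-methylphenyl member runs `Cc1ccc(/[CH:4]=[CH:3]/[CH2:7][Si:9](F)(F)F)cc1>>Cc1ccc([C@H:4]([CH:3]=[CH2:7])[Si:9](F)(F)F)cc1`. The nitro member runs `O=[N+]([O-])/[CH:4]=[CH:3]/[CH2:7][Si:9](F)(F)F>>O=[N+]([O-])[C@@H:4]([CH:3]=[CH2:7])[Si:9](F)(F)F`. I read the start: Si9 sits on C7, and C3 and C4 share the double bond. I read the end: Si9 sits on C4, and the double bond lies between C7 and C3. So Si9-C4 forms and Si9-C7 breaks. C7-C3 rises to a double bond and C3-C4 drops to a single bond.

Now the change. One member carries a 4-methylphenyl ring on C4, the other a nitro group on C4. The trifluorosilyl group and the chain stay as they are. The varied group stands directly on an atom that gains a bond, at the end of the chain where Si9 arrives.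

I write down what is open. Does the barrier move, and which way? Does the swap touch the bond at its own carbon, Si9-C4, or the bond at the other end of the chain, Si9-C7? Does the charge on a reacting atom differ? Where does each member end?

The barrier comes first, and I fix the terms: the level is ωB97M-V/def2-TZVP//B3LYP-D3(BJ)/def2-SVP in the gas phase, the energies are given in electronic energy and a barrier is counted from the minimum at the reactant end of the path, unless something else is named. In the calculation, going from the 4-methylphenyl member to the nitro member lowers the barrier in electronic energy above the minimum at the reactant end of the path at ωB97M-V/def2-TZVP//B3LYP-D3(BJ)/def2-SVP in the gas phase by 1.9 kcal/mol, from 47.5 kcal/mol to 45.6 kcal/mol.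

Now I go inside each transition state. By bond order is meant the Wiberg bond order in the IAO basis, by charge the IAO charge, at B3LYP-D3(BJ)/def2-SVP. The group stands on C4. The bond to ask about next is Si9-C4, and I hold it against Si9-C7 in each member. At the transition state of the 4-methylphenyl member, Si9-C4 is less advanced than Si9-C7. At the transition state of the nitro member, Si9-C7 is further along than Si9-C4. Next I set the pair side by side. The two members are about the same in the share of its change in bond order that Si9-C4 has made, the share of its change in bond order that Si9-C7 has made and the charge on C4, all at the transition state. And the place on the path? The transition state is central in both members.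

I turn to the atom in transit. Here the calculation has Si9 with a charge of 1.78 e at the transition state of the 4-methylphenyl member and Si9 with a charge of 1.80 e at the transition state of the nitro member.

Where does each step end? The reaction energy in electronic energy between the minima at the two ends of the path at ωB97M-V/def2-TZVP//B3LYP-D3(BJ)/def2-SVP in the gas phase for the 4-methylphenyl member, 5.3 kcal/mol, and that for the nitro member, 6.2 kcal/mol, are about the same.

One more pair of barriers goes on my page. I note a barrier of 47.2 kcal/mol in electronic energy above the minimum at the reactant end of the path at B3LYP-D3(BJ)/def2-SVP in the gas phase for the 4-methylphenyl member. Beside it I note a barrier of 45.5 kcal/mol in electronic energy above the minimum at the reactant end of the path at B3LYP-D3(BJ)/def2-SVP in the gas phase for the nitro member.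

That leaves C7, the carbon at the breaking end. The charge on C7 at the transition state of the nitro member, -0.40 e, is more positive than that at the transition state of the 4-methylphenyl member, -0.45 e. Does the charge on C7 go along with the barrier in this pair?

In this pair the lower barrier in electronic energy above the minimum at the reactant end of the path at ωB97M-V/def2-TZVP//B3LYP-D3(BJ)/def2-SVP in the gas phase goes with the less negative charge on C7 at the transition state.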